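`C[Si](C)(C)/[CH:2]=[CH:7]/[CH2:4][SiH2:9]C>>C[Si](C)(C)[C@H:2]([SiH2:9]C)[CH:7]=[CH2:4]`

`C[SiH2:9][CH2:4]/[CH:7]=[CH:2]/c1ccc(F)cc1>>C[SiH2:9][C@H:2](c1ccc(F)cc1)[CH:7]=[CH2:4]`

The two reactions drawn here belong to one class: read from left to right, each is a 1,3-silyl shift of an allylsilane.

The single change between the two structures lies on C2: the trimethylsilyl member carries a trimethylsilyl group on that carbon, and the 4-fluorophenyl member a 4-fluorophenyl group, attached through a ring carbon with fluorine at the opposite ring position. The remainder of each reactant is identical. A chain of three carbons runs C2, C7, C4, with a double bond between C2 and C7. C4 is a methylene carbon bound to Si9, and Si9 bears one methyl group and two hydrogens. In both members the Si9-C2 bond forms and the Si9-C4 bond breaks, while the C7-C2 bond drops to a single bond and the C4-C7 bond rises to a double bond. The changed group therefore sits directly on a reacting atom, the carbon that gains the bond to silicon; in the reactant, C7 and C4 separate that carbon from Si9. Each product has a terminal vinyl group made up of C7 and C4. Its C2 is a stereocentre bearing hydrogen, C7, Si9 and the varied group, and in the trimethylsilyl member this carbon holds two silicon atoms.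

The kind of energy and the medium stay the same throughout: electronic energy, in the gas phase; for either member a barrier is the height above the reactant at its lowest located minimum; two barriers that lie 1.0 kcal/mol or less apart count as too close to call; the energies at both levels rest on the geometries optimised at B3LYP-D3(BJ)/def2-SVP.

At B3LYP-D3(BJ)/def2-SVP one finds a barrier of 47.7 kcal/mol for the trimethylsilyl member and of 47.9 kcal/mol for the 4-fluorophenyl member: the two lie 0.2 kcal/mol apart, too close to call.

At ωB97M-V/def2-TZVP, the trimethylsilyl member has a barrier of 45.6 kcal/mol and the 4-fluorophenyl member one of 47.1 kcal/mol; the trimethylsilyl member's is the lower by 1.5 kcal/mol.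

Going from B3LYP-D3(BJ)/def2-SVP to ωB97M-V/def2-TZVP, the barrier of the trimethylsilyl member moves by -2.1 kcal/mol, that of the 4-fluorophenyl member by -0.8 kcal/mol; the 4-fluorophenyl member's barrier less the trimethylsilyl member's makes a gap of +0.2 kcal/mol before the change and of +1.5 kcal/mol after, a move of 1.3 kcal/mol.

For the 245 pairs counted in this class, which 186 reactions make up, a single barrier moves by a median of 0.8 kcal/mol, the gap of a pair by a median of 0.5 kcal/mol, signs left aside; eight of ten gaps keep within 1.5 kcal/mol; where the gap is called at B3LYP-D3(BJ)/def2-SVP, in 158 pairs, the order holds at ωB97M-V/def2-TZVP in 135, turns in none and is too close to call in 23; the count holds this pair too.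

Turning to a further pair of the class, the gap at ωB97M-V/def2-TZVP is usually found within 1.5 kcal/mol of the gap at B3LYP-D3(BJ)/def2-SVP; against a gap's 0.5 kcal/mol, a barrier's own median move is 0.8 kcal/mol: more, but not twice as much; how true either level is lies outside these numbers.

Worked on this pair: a move of 1.3 kcal/mol, within the 1.5 kcal/mol that eight of ten keep; at B3LYP-D3(BJ)/def2-SVP the two are too close to call; at ωB97M-V/def2-TZVP the trimethylsilyl member has the lower barrier.

How often such an estimate holds was counted on some computed cases of the class; for further cases it may hold less often.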